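`[CH:5]#[CH:6].[N-:4]=[N+:2]=[O:9]`

Two bonds have to be made in this cycloaddition, C5-N4 and C6-O9, and none is broken outright. The partners are ethyne, `[CH:5]#[CH:6]`, and nitrous oxide, `[N-:4]=[N+:2]=[O:9]`. In the three-atom partner the central N2 carries a formal positive charge and the terminal N4 a formal negative one, while O9 is drawn doubly bonded to N2. The product is `[n:4]1[cH:5][cH:6][o:9][n:2]1`, a five-membered ring in which N4 is joined to C5 and O9 to C6, with N2 sitting between the two heteroatom ends. Written out with its labels, the whole change is `[CH:5]#[CH:6].[N-:4]=[N+:2]=[O:9]>>[n:4]1[cH:5][cH:6][o:9][n:2]1`.

Reading the drawn structures side by side shows what else has to give. The triple bond of the alkyne does not survive as such, and the ring carbons each keep one hydrogen. The two bonds within the three-atom partner, O9-N2 and N2-N4, remain in place as ring bonds of the product. The reacting atoms at the saddle point form a ring of five atoms: N4, C5, C6, O9 and N2.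

Three questions are left open by the drawings. Where on the path does the transition state lie? How high is it above the starting complex? Do the bonds reorganise in a single sweep, or does the path pause between events? A drawing settles none of these, and the discussion below is limited to what the computed path provides.

Conventions come next, given once. For the energies, the level is B3LYP-D3(BJ)/def2-SVP in the gas phase and the energies are given in electronic energy, unless something else is named; a barrier is counted from the complex of the two partners. For the electronic descriptors, the charges are IAO charges and the bond orders are of Wiberg's kind, in the IAO basis.

The place to begin is the top of the profile, and the things to inspect there are the two contacts between the partners, from carbon to nitrogen and from carbon to oxygen. In the calculation, at 34% of the stretch of the path in which the bonds change the electronic energy at B3LYP-D3(BJ)/def2-SVP in the gas phase is 25.7 kcal/mol above the complex of the two partners, with C5-N4 at 2.03 Å (bond order 0.39), C6-O9 at 2.12 Å (0.30). On the location of this point, judged by how far the bond changes have come, the transition state is early.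

The computed profile has a barrier of 25.7 kcal/mol in electronic energy above the complex of the two partners at B3LYP-D3(BJ)/def2-SVP in the gas phase. A single-point evaluation on the same geometries yields a barrier of 30.1 kcal/mol in electronic energy above the complex of the two partners at ωB97M-V/def2-TZVP//B3LYP-D3(BJ)/def2-SVP in the gas phase. The two values are set side by side here, and no judgement between them is offered.

How does each of the two contacts proceed past the summit? For the carbon-nitrogen contact, C5-N4 reaches half of its change at 49% of the stretch of the path in which the bonds change; for the carbon-oxygen contact, C6-O9 reaches half of its change at 58% of that stretch. These positions are given as computed, and no reading of a sequence is attached to them. On the question of a pause, along the path the bonds change in one stage.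

What remains is the product end of the path, where the ring is closing and the same two distances, with their bond orders, are again the quantities to inspect alongside the energy. Close to the end of the bond-changing stretch, at 97% of the stretch of the path in which the bonds change the electronic energy at B3LYP-D3(BJ)/def2-SVP in the gas phase is 38.0 kcal/mol below the complex of the two partners, with C5-N4 at 1.42 Å (bond order 1.20), C6-O9 at 1.44 Å (1.08).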